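`C[C:7](=O)[O:8]/[CH:4]=[C:5](/[N+](=O)[O-])[C:6](C)=[O:2]>>C[C:7](=O)[O:2]/[C:6](C)=[C:5](/[N+](=O)[O-])[CH:4]=[O:8]`

`C[C:7](=O)[O:8]/[CH:4]=[C:5](/CC#N)[C:6](C)=[O:2]>>C[C:7](=O)[O:2]/[C:6](C)=[C:5](/CC#N)[CH:4]=[O:8]`

The two reactions drawn here belong to one class: read from left to right, each is a 1,5-shift of an acyl group between the two oxygens of an enol ester of a 1,3-dicarbonyl compound.

Both the nitro member and the cyanomethyl member share one reacting frame: an acetyl carbon, C7, is bonded to O8; O8 stands on C4, which bears a hydrogen and is double-bonded to C5; and C5 is bonded to C6, the carbonyl carbon of a methyl ketone whose oxygen is O2. Each reactant thus carries an enol ester and a ketone on the same carbon, C5. In both reactions a new bond O2-C7 forms and the bond O8-C7 breaks, so the acetyl group passes from O8 to O2. In the same step C4-O8 rises to a double bond, O2-C6 drops to a single bond, C6-C5 rises to a double bond and C5-C4 drops to a single bond. The one group that is changed sits on C5: the nitro group, attached through its nitrogen, in the nitro member, and the cyanomethyl group, attached through its methylene carbon, in the cyanomethyl member. C5 is an end of neither the new bond nor the broken one; it lies two bonds from O2 and two from O8, and its bonds to C4 and C6 change order. Each product is an aldehyde at C4, with the acetyl group now on O2 at C6, the carbon bearing the methyl group, and with the varied group still on C5.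

The zero of both barriers is the reactant at its lowest located minimum; gaps of 1.0 kcal/mol or less are left uncalled; the geometries come from B3LYP-D3(BJ)/def2-SVP for both levels; all barriers here are electronic energies in the gas phase.

For the nitro member the barrier at B3LYP-D3(BJ)/def2-SVP is 10.0 kcal/mol, for the cyanomethyl member it is 18.0 kcal/mol; the gap is 8.0 kcal/mol, and the lower barrier is the nitro member's.

At B3LYP-D3(BJ)/def2-TZVP one finds a barrier of 10.9 kcal/mol for the nitro member and of 17.9 kcal/mol for the cyanomethyl member: the two lie 7.0 kcal/mol apart, and the nitro member has the lower barrier.

From B3LYP-D3(BJ)/def2-SVP to B3LYP-D3(BJ)/def2-TZVP the nitro member's barrier moves by +0.9 kcal/mol and the cyanomethyl member's by -0.1 kcal/mol; with its sign, as the cyanomethyl member's barrier less the nitro member's, the gap reads +8.0 kcal/mol and then +7.0 kcal/mol: a move of 1.0 kcal/mol.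

For the 311 pairs counted in this class, which 235 reactions make up, a barrier's move has a median size of 0.3 kcal/mol, a gap's move one of 0.3 kcal/mol, and eight of ten gaps move by no more than 0.7 kcal/mol; among the 175 pairs with a called gap at B3LYP-D3(BJ)/def2-SVP the order is the same at B3LYP-D3(BJ)/def2-TZVP for 144, the other way round for none and too close to call for 31; this pair is one of those counted.

When a further pair of the class is taken up, take the gap at B3LYP-D3(BJ)/def2-SVP as the estimate of the gap at B3LYP-D3(BJ)/def2-TZVP, usually to within 0.7 kcal/mol; the barriers themselves move no further in this class: 0.3 kcal/mol in the median against 0.3 kcal/mol; what is counted is what the change of level does to a pair's gap, not the error of either level.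

Worked on this pair: a move of 1.0 kcal/mol, beyond the allowance of 0.7 kcal/mol; the nitro member has the lower barrier at B3LYP-D3(BJ)/def2-SVP and at B3LYP-D3(BJ)/def2-TZVP alike: the order holds.

How often such an estimate holds was counted on some computed cases of the class; for further cases it may hold less often.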